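A: Start with the drawing: `CO[Si](OC)(OC)/[CH:9]=[CH:3]\[O:6][CH2:1][CH:7]=[CH2:8]>>CO[Si](OC)(OC)[C@H:9]([CH2:8][CH:7]=[CH2:1])[CH:3]=[O:6]`. The trimethoxysilyl group sits on C9, a vinyl carbon double-bonded to C3. C3 carries the ether oxygen O6, and O6 leads through the methylene carbon C1 to C7, which is double-bonded to the end carbon C8.

B: Which bonds change?

A: C9-C8 forms and O6-C1 breaks. C3-O6 rises to a double bond and C9-C3 drops to a single bond. C1-C7 rises to a double bond and C7-C8 drops to a single bond.

B: What does C9 carry in the product?

A: The silyl group, the new bond to C8, and the aldehyde carbon C3. C1 ends as the methylene end of a vinyl unit.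

The step drawn here, read from left to right, is a Claisen-type [3,3]-sigmatropic rearrangement of an allyl vinyl or allyl aryl ether, sulfide or amine.

B: What would one forecast from the structures alone?

A: The forecaster reasoned that partial carbanionic character at C9 should lower the barrier a little relative to a bare parent system. It expected a barrier near that of an unactivated allyl vinyl ether, slightly reduced by the silyl group. It reasoned that the unsubstituted allyl fragment would add no penalty.

B: And the energy of the whole step?

A: The forecaster expected a clearly exothermic step since the carbonyl bond is very strong.

B: How high is the climb in the calculation?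

A: Unless something else is named, an energy here is an electronic energy at ωB97M-V/def2-TZVP on geometries from B3LYP-D3(BJ)/def2-SVP in the gas phase and a barrier is counted from the reactant at its lowest located minimum. The saddle point stands at a barrier of 31.7 kcal/mol above the reactant at its lowest located minimum, in electronic energy at ωB97M-V/def2-TZVP//B3LYP-D3(BJ)/def2-SVP in the gas phase. The blind forecast of 27.0 kcal/mol for the barrier in electronic energy above the reactant at its lowest located minimum at ωB97M-V/def2-TZVP//B3LYP-D3(BJ)/def2-SVP in the gas phase turned out 4.7 kcal/mol too low.

B: What do other levels give on the same geometries?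

A: On the geometries optimised at B3LYP-D3(BJ)/def2-SVP, the saddle point's and those of the minima on both sides, the barrier in electronic energy above the reactant at its lowest located minimum in the gas phase comes to 25.4 kcal/mol at B3LYP-D3(BJ)/def2-SVP, 27.9 kcal/mol at B3LYP/6-31G(d), 28.8 kcal/mol at PBE0-D3(BJ)/def2-SVP, 33.1 kcal/mol at ωB97X-D/def2-SVP and 31.7 kcal/mol at ωB97M-V/def2-TZVP.

B: Counted against the level of the geometries?

A: In electronic energy in the gas phase, the change from B3LYP-D3(BJ)/def2-SVP to B3LYP/6-31G(d)//B3LYP-D3(BJ)/def2-SVP raises the barrier, counted from the reactant at its lowest located minimum, by 2.5 kcal/mol. Alongside it, in electronic energy in the gas phase, the change from B3LYP-D3(BJ)/def2-SVP to PBE0-D3(BJ)/def2-SVP//B3LYP-D3(BJ)/def2-SVP raises the barrier, counted from the reactant at its lowest located minimum, by 3.4 kcal/mol. Finally, in electronic energy in the gas phase, the change from B3LYP-D3(BJ)/def2-SVP to ωB97X-D/def2-SVP//B3LYP-D3(BJ)/def2-SVP raises the barrier, counted from the reactant at its lowest located minimum, by 7.7 kcal/mol.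

B: What do the continuum models do?

A: The barrier, counted from the reactant at its lowest located minimum, moves by 0.4 kcal/mol on the way from the gas phase into a conductor-like polarizable continuum model of toluene, at B3LYP-D3(BJ)/def2-SVP, in electronic energy: the two values count as about the same. Next, the barrier, counted from the reactant at its lowest located minimum, moves by 0.1 kcal/mol on the way from the gas phase into the SMD (solvation model based on density) continuum model of toluene, at B3LYP-D3(BJ)/def2-SVP, in electronic energy: the two values count as about the same.

B: And the other medium?

A: The barrier, counted from the reactant at its lowest located minimum, moves by 0.8 kcal/mol on the way from the gas phase into a conductor-like polarizable continuum model of acetonitrile, at B3LYP-D3(BJ)/def2-SVP, in electronic energy: the two values count as about the same. Likewise, the barrier, counted from the reactant at its lowest located minimum, moves by 0.9 kcal/mol on the way from the gas phase into the SMD (solvation model based on density) continuum model of acetonitrile, at B3LYP-D3(BJ)/def2-SVP, in electronic energy: the two values count as about the same.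

B: Where does the step lead?

A: The path ends at a -17.1 kcal/mol reaction energy between the minima at the two ends of the path, in electronic energy at ωB97M-V/def2-TZVP//B3LYP-D3(BJ)/def2-SVP in the gas phase. The same path carries a -17.3 kcal/mol reaction energy between the minima at the two ends of the path, in electronic energy at B3LYP-D3(BJ)/def2-SVP in the gas phase. The step also shows a -15.5 kcal/mol reaction energy between the reactant and the product, each at its lowest located minimum, in electronic energy at ωB97M-V/def2-TZVP//B3LYP-D3(BJ)/def2-SVP in the gas phase. The blind forecast of -18.0 kcal/mol for the reaction energy in electronic energy between the reactant and the product, each at its lowest located minimum at ωB97M-V/def2-TZVP//B3LYP-D3(BJ)/def2-SVP in the gas phase turned out 2.5 kcal/mol too low.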